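`C[C:1](=O)[CH:9](C)[CH2:3]C`

Start with the groups, straight off the drawing. The reactant is a ketone: C1 is the carbonyl carbon, bearing its oxygen and a methyl group, and its remaining bond goes to C9. C9 bears a methyl group and one hydrogen, and its neighbour C3 bears a methyl group and two hydrogens, one of them H3. The reaction as drawn: `C[C:1](=O)[CH:9](C)[CH2:3]C>>C/[CH:3]=[CH:9]/C.C[CH:1]=O`. In this step a carbon-hydrogen bond forms, a carbon-carbon bond breaks, a carbon-hydrogen bond breaks and a carbon-carbon single bond becomes a double bond; the steps of its class, steps that start from one molecule, taken from two public data sets and computed anew, all share this pattern of bonds between the same elements. The class takes in which changing bonds share an atom and leaves out all else in a structure; in size the members go up to 10 non-hydrogen atoms. One molecule goes in and two come out. H3 moves from C3 to C1: the C3-H3 bond breaks and C1-H3 forms. The C9-C1 bond breaks, and that separates the acetyl carbon from the rest of the chain. C9-C3 rises to a double bond. New in the products: C1, with its oxygen and methyl group, now carries the former H3 as the aldehyde hydrogen, so that fragment is acetaldehyde. C9 and C3 each bear one methyl group and one hydrogen across the new double bond, with the methyl groups trans as drawn, so the other fragment is a four-carbon alkene. At the saddle point C1, C9, C3 and H3 form a ring of four atoms. Counted from the minimum at the reactant end of the path: electronic energies, gas phase, geometries from B3LYP-D3(BJ)/def2-SVP throughout. This step's barrier reads 76.4 kcal/mol at B3LYP/def2-SVP and 76.3 kcal/mol at B3LYP-D3(BJ)/def2-SVP, a move by -0.1 kcal/mol. The class's own record, 309 steps computed alike: a median move of -0.2 kcal/mol, eight of ten from -0.6 kcal/mol to +0.3 kcal/mol: this step lies inside that span. The class's median move is small, -0.2 kcal/mol, so it is the allowance that counts; take the barrier at B3LYP/def2-SVP of a next step computed alike and add the median of its class; the barrier at B3LYP-D3(BJ)/def2-SVP should lie within 0.5 kcal/mol of that: eight of ten or more of the counted steps lay inside. This step's own barriers, 76.4 kcal/mol at B3LYP/def2-SVP and 76.3 kcal/mol at B3LYP-D3(BJ)/def2-SVP, differ by 0.1 kcal/mol; with the median added the sum reads 76.2 kcal/mol and misses by 0.1 kcal/mol: within the allowance. The 309 steps counted include this step.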